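The forecaster could see the structures, the bonds that change, the level and the medium; it could see no number of the calculation. What could be read from the drawing alone?

Drawn with its labels, the reaction runs `CCC[C:7](=[O:10])[CH:8]=[C:4]=[O:5].C[C:3](C(F)(F)F)=[O:1]>>CCC[C:7]1=[CH:8][C:4](=[O:5])[O:1][C@:3](C)(C(F)(F)F)[O:10]1`. As drawn, from left to right, this step is a [4+2] cycloaddition of an alpha-oxoketene with a carbonyl compound to a 1,3-dioxin-4-one. Partner A is `CCC[C:7](=[O:10])[CH:8]=[C:4]=[O:5]`, which bears C4, O5, C7, C8 and O10, and partner B is `C[C:3](=[O:1])C(F)(F)F`, which bears O1 and C3. Two bonds form, O10-C3 and C4-O1, and the new ring holds six atoms: C7, C8, C4, O1, C3 and O10. In the drawing C7-C8 rises to a double bond, while O10-C7, C8-C4 and C3-O1 each drop to a single bond. C4 keeps O5 as a carbonyl oxygen in the product, and C3 ends up carrying a methyl group and a trifluoromethyl group.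

What did the forecaster make of these structures? The forecaster reasoned that the ketene carbon C4 was strongly electrophilic and that O1 should attack it readily. It reasoned that the trifluoromethyl group should make C3 unusually electrophilic too and should dampen the nucleophilicity of O1. The forecaster expected C4-O1 to be the shorter of the two forming bonds at the transition state and O10-C3 the longer.

The forecaster reasoned that the ketene already held the orbitals needed for the addition and that it needed little geometric distortion. The forecaster guessed a figure for the barrier counted from the complex and a figure for each forming bond. From the structures one would expect a central transition state.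

How high is the climb? The search for the saddle point ends at a structure with a single imaginary frequency of 170i cm-1. The level is PBE0-D3(BJ)/def2-SVP//B3LYP-D3(BJ)/def2-SVP in the gas phase and the energies are given in free energy (harmonic, 1 atm), unless something else is named; a barrier is counted from the complex of the two partners. The calculation gives an 8.7 kcal/mol barrier in free energy (harmonic, 1 atm) above the complex of the two partners at PBE0-D3(BJ)/def2-SVP//B3LYP-D3(BJ)/def2-SVP in the gas phase. The blind forecast of 14.0 kcal/mol for the barrier in free energy (harmonic, 1 atm) above the complex of the two partners at PBE0-D3(BJ)/def2-SVP//B3LYP-D3(BJ)/def2-SVP in the gas phase lies 5.3 kcal/mol over the calculated value. Across the whole step stands a reaction energy in free energy (harmonic, 1 atm) between the minima at the two ends of the path at PBE0-D3(BJ)/def2-SVP//B3LYP-D3(BJ)/def2-SVP in the gas phase that comes to -22.6 kcal/mol.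

How long are the forming bonds at the saddle point? The optimised structure has O10-C3 measuring 2.08 Å at the transition state. The forecast of 2.15 Å for O10-C3 is 0.07 Å longer than the calculated value and counts as a hit. The other new bond appears in the same structure as C4-O1 measuring 2.09 Å. The forecast of 1.85 Å for C4-O1 is 0.24 Å shorter than the calculated value. The finished ring has O10-C3 measuring 1.43 Å at the product end of the path and C4-O1 measuring 1.39 Å.

Which way does charge pass between the partners? Among the frontier orbitals, the HOMO of partner A at -6.9 eV at B3LYP-D3(BJ)/def2-SVP stands opposite the LUMO of partner B at -1.7 eV at B3LYP-D3(BJ)/def2-SVP. The gap from the HOMO of partner B to the LUMO of partner A at B3LYP-D3(BJ)/def2-SVP, 6.2 eV, is larger than the gap from the HOMO of partner A to the LUMO of partner B at B3LYP-D3(BJ)/def2-SVP, 5.3 eV. By bond order is meant the Wiberg bond order in the IAO basis, by charge the IAO charge, at B3LYP-D3(BJ)/def2-SVP. At the saddle point itself, partner A has given up 0.03 e of charge at the transition state, and partner B has taken up 0.03 e of charge at the transition state.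

Does the path pause between the forming of the two new bonds? Along the path the bonds change in one stage, and along the path O10-C3 and C4-O1 change together.

How far have the bonds come at the saddle point? The computed structure carries O10-C3 with a bond order of 0.22 at the transition state and C4-O1 with a bond order of 0.20. Among the bonds of the drawing that change their order, it has C7-C8 with a bond order of 1.20 and C3-O1 with a bond order of 1.64. On average the two forming bonds stand at 22% of their change in bond order. The blind forecast that the transition state would be central does not hold: this is an early transition state.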